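In `Cc1ccc([CH2:4][S:2][S@@:9](C(C)C)=[O:6])cc1>>Cc1ccc([CH:4]=[S:2])cc1.CC(C)[S:9][OH:6]` one bond has to be made, H4-O6, and two have to be broken, H4-C4 and S2-S9. The step drawn here, read from left to right, is a syn elimination of a thiosulfinate over five centres, giving a thiocarbonyl compound and a sulfenic acid. The reactant `Cc1ccc([CH2:4][S:2][S@:9](=[O:6])C(C)C)cc1` carries a para-tolyl group on the methylene carbon C4, and H4 is one of the two hydrogens on that carbon. C4 is also bonded to S2, a sulfur with two neighbours, C4 and S9. S9 bears O6 through a double bond, an isopropyl group and S2, and it is a stereocentre as drawn. O6 has no other neighbour. At the saddle point the reacting atoms C4, S2, S9, O6 and H4 form a ring of five atoms. In the thiocarbonyl product `Cc1ccc([CH:4]=[S:2])cc1`, C4-S2 rises to a double bond, and C4 now bears one hydrogen and the para-tolyl group. In the sulfenic acid `CC(C)[S:9][OH:6]`, S9-O6 drops to a single bond, O6 now bears the former H4, and S9 bears O6 and the isopropyl group. On geometries from B3LYP-D3(BJ)/def2-SVP throughout: electronic energies in the gas phase, with barriers from the reactant at its lowest located minimum. Between B3LYP-D3(BJ)/def2-SVP and ωB97M-V/def2-TZVP this step's barrier moves by +10.7 kcal/mol: from 16.4 kcal/mol to 27.1 kcal/mol. In its class the 96 steps computed alike have a median move of +10.6 kcal/mol; eight of ten moves range from +9.5 kcal/mol to +11.8 kcal/mol: this step lies inside that span. The barrier at ωB97M-V/def2-TZVP of a next step computed alike is estimated by its barrier at B3LYP-D3(BJ)/def2-SVP with the class's median added, give or take 1.2 kcal/mol: of the steps counted, eight of ten or more bear that out. Before anything is added, this step's two barriers stand 10.7 kcal/mol apart; with the median added the sum reads 27.0 kcal/mol and misses by 0.1 kcal/mol: within the allowance. This step is not among the 96 steps counted.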